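On the drawing, a cyano group sits on a reacting atom in each partner: `N#C[c:4]1[cH:2][cH:3]o[cH:5]1.N#C[CH:9]=[CH2:6]>>N#C[C:4]1=[CH:2][C@@H:3]2O[C@H:5]1[C@@H:9](C#N)[CH2:6]2`. As drawn, from left to right, this step is a Diels-Alder reaction.

One partner, `N#C[c:4]1[cH:2][cH:3]o[cH:5]1`, is a furan: a five-membered ring of four carbons and one oxygen. The oxygen joins C3 and C5, and each of these two carbons carries one hydrogen. C2 also carries one hydrogen and stands beside C3. C4 carries the cyano group and stands right beside C5. Read with alternating bonds, the ring has a double bond between C3 and C2, another between C4 and C5, and a single bond between C2 and C4.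

The other partner, `[CH2:6]=[CH:9]C#N`, is acrylonitrile, a two-carbon alkene. C9 carries the cyano group and one hydrogen, and C6 is the methylene end with two hydrogens.

Two new carbon-carbon bonds are needed. C3-C6 forms, joining the methylene end to the furan carbon beside C2. C5-C9 forms, joining the cyano-bearing alkene carbon to the furan carbon beside C4. C6-C9 drops to a single bond. C3-C2 and C4-C5 each drop to a single bond, and C2-C4 rises to a double bond. The transition state here is exo, and at this saddle point the reacting atoms C2, C3, C4, C5, C6 and C9 form a ring of six atoms.

The product, `N#C[C:4]1=[CH:2][C@H:3]2[CH2:6][C@H:9](C#N)[C@@H:5]1O2`, has a new six-membered carbon ring, with the oxygen left as a bridge between C3 and C5. Those two carbons are now saturated and bear one hydrogen each, and the cyano groups stay on C4 and C9.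

Both barriers are electronic energies in the gas phase, counted from the separated molecules, on geometries from B3LYP-D3(BJ)/def2-SVP. +3.2 kcal/mol: by so much this step's barrier moves from B3LYP-D3(BJ)/def2-SVP, 17.8 kcal/mol, to B3LYP-D3(BJ)/def2-TZVP, 21.0 kcal/mol. The 3,831 steps of its class computed alike show +4.1 kcal/mol in the median for that change, eight of ten between +3.3 kcal/mol and +5.1 kcal/mol: this step lies under the lower end of that span. Add the class's median to a barrier at B3LYP-D3(BJ)/def2-SVP: in eight of ten or more of these steps the sum lay within 1.0 kcal/mol of the barrier at B3LYP-D3(BJ)/def2-TZVP; on a next step of the class allow for as much. On this step itself 17.8 kcal/mol with the median added gives 21.9 kcal/mol, 0.9 kcal/mol from the 21.0 kcal/mol at B3LYP-D3(BJ)/def2-TZVP: within that allowance.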